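You want the bonds to be made and broken in `[CH:8]#[N+:5][NH-:3].CO[C:1](C)=[CH2:4]>>CO[C@@:1]1(C)[NH:3][N:5]=[CH:8][CH2:4]1`: C8-C4 forms, N3-C1 forms, and none breaks. The step drawn here, read from left to right, is a 1,3-dipolar cycloaddition of a nitrile imine to an alkene.

What else changes in the drawing? C4-C1 drops to a single bond. C8-N5 is drawn as a triple bond on the left and stands as a double bond on the right. N5-N3 is drawn as a single bond on both sides.

What are the two molecules? The nitrile imine `[CH:8]#[N+:5][NH-:3]` is a chain of three heavy atoms: C8, N5 and N3. C8 is its carbon end and bears one hydrogen. N5, in the middle, carries the formal positive charge and bears no hydrogen. N3 is its nitrogen end, with the formal negative charge and one hydrogen. In the alkene `[CH2:4]=[C:1](C)OC`, C4 is a methylene end with two hydrogens. C1, at the other end of the double bond, bears a methyl group and a methoxy group, whose oxygen is bound directly to C1.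

Which atom meets which? C8 meets the methylene end C4, and N3 meets C1, the carbon with the methoxy group. At the saddle point the reacting atoms form a ring of five atoms.

And what is new in the product `CO[C@:1]1(C)[CH2:4][CH:8]=[N:5][NH:3]1`? A ring runs through C1, N3, N5, C8 and C4, closed by the new bonds C8-C4 and N3-C1. The formal charges are gone. C1 now bears the methoxy group, the methyl group, N3 and C4, and you see it drawn as a stereocentre of one configuration. N3 and C8 each keep their hydrogen, and C4 is now a ring methylene.

Gas phase, electronic energies, barriers from the separated molecules; the geometries come from B3LYP-D3(BJ)/def2-SVP. From B3LYP-D3(BJ)/def2-SVP to B3LYP-D3(BJ)/def2-TZVP this step's barrier goes from 6.2 kcal/mol to 8.5 kcal/mol: by +2.3 kcal/mol. Over 173 steps of the class, computed alike, that change has a median of +2.6 kcal/mol; its middle eight tenths run from +2.1 kcal/mol to +3.9 kcal/mol: this step lies inside that span. In eight of ten or more of these steps the class's median, added to the barrier at B3LYP-D3(BJ)/def2-SVP, gave the barrier at B3LYP-D3(BJ)/def2-TZVP to within 1.3 kcal/mol: on a next step of the class computed alike allow for that much. On this step itself 6.2 kcal/mol with the median added gives 8.8 kcal/mol, 0.3 kcal/mol from the 8.5 kcal/mol at B3LYP-D3(BJ)/def2-TZVP: within that allowance; with nothing added the two barriers lie 2.3 kcal/mol apart; this step is itself among the 173 steps counted.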